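`C[N:8]1C[CH:4]=[C:6](O)[C:9]1=[O:5]`

Between N8-C4 and N8-C9, which bond has to be made and which broken in `C[N:8]1C[CH:4]=[C:6](O)[C:9]1=[O:5]>>C[N:8]1C[CH:4]1[C:6](O)=[C:9]=[O:5]`?

What changes in this step is this: a carbon-nitrogen bond forms, a carbon-nitrogen bond breaks, a carbon-carbon single bond becomes a double bond and a carbon-carbon double bond becomes a single bond; the class of this step holds steps that start from one molecule, taken from two public data sets and computed anew, that share one pattern of such changes with it. Of a structure only the changing bonds, and which of them have an atom in common, decide on membership; 9 non-hydrogen atoms is the largest member's size.

What is the starting molecule? It is a five-membered ring of N8, a methylene carbon, C4, C6 and C9, with an amide linkage between N8 and C9: N8 carries a methyl group, and C9 carries O5 as its carbonyl oxygen.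

What sits at the reacting atoms? C4 bears one hydrogen and the methylene carbon, and a double bond joins it to C6. C6 bears a hydroxyl group and a single bond to C9. N8 is bonded to the methylene carbon, to its methyl group and to C9.

Which bonds change? N8-C4 forms and N8-C9 breaks. C6-C4 drops to a single bond, and C9-C6 rises to a double bond.

What is new in the product? A three-membered ring of N8, the methylene carbon and C4 now stands in place of the five-membered one. At C4 this ring carries a side chain in which C6, with its hydroxyl group, is doubly bonded to C9, and C9 is doubly bonded to O5.

B3LYP-D3(BJ)/def2-SVP, gas phase, for energies, geometries and harmonic frequencies alike; in this class one molecule passes through the saddle point, and both barriers count from the minimum at the reactant end of the path. The zero-point energy is the vibrational energy left at absolute zero; the saddle point's share less the starting point's is added to the electronic barrier. For this step the calculation gives 98.4 kcal/mol in electronic energy and 95.1 kcal/mol with zero-point energy: its correction is -3.3 kcal/mol. In the 165 steps counted for this class the median correction is -1.8 kcal/mol, four in five from -2.9 kcal/mol to -1.1 kcal/mol; this step's correction lies under that range. To estimate a further step of this class, take 1.8 kcal/mol off its electronic barrier and expect to be within 1.1 kcal/mol, as for at least four in five counted steps. Applied here the rule yields 96.6 kcal/mol, the calculation 95.1 kcal/mol; that leaves 1.5 kcal/mol, which is outside the margin.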